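Describe the path of the step `CCC/[C:2]([N:8]=[N+:4]=[N-:5])=[N:6]\C>>CCC[c:2]1[n:8][n:4][n:5][n:6]1C`: where does the transition state lie, and how high is the barrier?

The bond that has to be made is N6-N5, which links N6, the nitrogen joined to C2 by a double bond and bearing the methyl group, to N5, the terminal nitrogen of the azide chain. As drawn, no bond has to be broken outright. The changes of order lie around the same atoms: in the drawn product C2-N8 gains double-bond character and N6-C2 drops to a single bond, as does N8-N4. C2 is the hub of the reactant: it holds the propyl group, N6 and N8. N8 opens the azide chain, which runs from N8 through N4 to N5, with a positive formal charge on N4 and a negative formal charge on N5. Read along the chain, the reactant has N8, N4 and N5 in a row and N6 on the other side of C2, so the new bond closes the loop C2, N8, N4, N5, N6. The product is drawn with no formal charges at all. Its ring has five members, one carbon and four nitrogens. The propyl group stays on C2 and the methyl group stays on N6, so both substituents stand outside the changing bonds.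

The step drawn here, read from left to right, is an azide-tetrazole ring closure.

That leaves the questions for the calculation. Which point of the stretch of bond changes carries the transition state? How high does the energy stand there? In how many stages does the path run? And at what point is the new bond between N6 and N5 half made?

What follows is electronic energy at B3LYP-D3(BJ)/def2-SVP in the gas phase wherever nothing else is named, with each barrier counted from the minimum at the reactant end of the path. Bond orders are Wiberg bond orders in the IAO basis.

The pair to look at on the path is N6 and N5, the two atoms of the new ring bond, and with them the energy. 2% into the stretch of the path in which the bonds change, the electronic energy at B3LYP-D3(BJ)/def2-SVP in the gas phase stands at 10.2 kcal/mol above the minimum at the reactant end of the path; N6-N5 is 2.51 Å long (bond order 0.12).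

Where is the top of the climb? The transition state comes at 33% of the stretch of the path in which the bonds change, and judged by how far the bond changes have come, the transition state is early. The height of that saddle point comes out as a 13.5 kcal/mol barrier in electronic energy above the minimum at the reactant end of the path at B3LYP-D3(BJ)/def2-SVP in the gas phase. Beside it stands a 13.8 kcal/mol barrier in electronic energy above the minimum at the reactant end of the path at ωB97M-V/def2-TZVP//B3LYP-D3(BJ)/def2-SVP in the gas phase.

Now the shape of the path. The path runs in one stage.

And the new bond? N6-N5 is half changed at 58% of the stretch of the path in which the bonds change.

Then the pair N6 and N5 comes back into view, now on the product side of the saddle point. 76% into the stretch of the path in which the bonds change, the electronic energy at B3LYP-D3(BJ)/def2-SVP in the gas phase stands at 2.6 kcal/mol above the minimum at the reactant end of the path; N6-N5 is 1.68 Å long (bond order 0.86). The point at 76% of that stretch is not the path's end: its energy stands 19.3 kcal/mol above the minimum at the product end of the path. For the step the calculation finds a reaction energy in electronic energy between the minima at the two ends of the path at B3LYP-D3(BJ)/def2-SVP in the gas phase that comes to -16.7 kcal/mol.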